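`C[C:7]1=[CH:9][CH2:2][S:5](=O)(=O)[CH2:10][CH:8]=[C:4]1c1ccc(F)cc1>>C/[C:7]([CH:9]=[CH2:2])=[C:4](\c1ccc(F)cc1)[CH:8]=[CH2:10].O=[S:5]=O`

`C[C:7]1=[CH:9][CH2:2][S:5](=O)(=O)[CH2:10][CH:8]=[C:4]1C#N>>C/[C:7]([CH:9]=[CH2:2])=[C:4](\C#N)[CH:8]=[CH2:10].O=[S:5]=O`

One class holds both reactions shown: taken from left to right as drawn, either one is a cheletropic loss of sulfur dioxide from a 2,7-dihydrothiepine 1,1-dioxide to a hexa-1,3,5-triene whose middle double bond is cis along the chain.

The single change between the two structures is the group on C4: a 4-fluorophenyl ring in the 4-fluorophenyl member, a cyano group in the cyano member. The left-hand side of each reaction holds one molecule, a seven-membered ring with one sulfur atom, which bears two oxygen atoms, and two carbon-carbon double bonds. By its labels the ring runs through C2, S5, C10, C8, C4, C7 and C9 and closes back on C2, with double bonds between C7 and C9 and between C4 and C8, and with a methyl group on C7. The right-hand side holds two molecules: sulfur dioxide, made up of S5 and its two oxygen atoms, and an open chain of six carbon atoms in the sequence C2, C9, C7, C4, C8, C10. In both members C2-S5 breaks, and C10-S5 breaks. In both, C2-C9 rises to a double bond, C7-C4 rises to a double bond, and C8-C10 rises to a double bond. In both, C9-C7 drops to a single bond, and C4-C8 drops to a single bond. On the left-hand side the changed group stands on C4, an atom of the ring that is bonded to C7 and C8. Of the atoms of the two breaking bonds, C10 stands two bonds from C4, and C2 and S5 stand three bonds from it. On the right-hand side the group stands on C4 of the open chain, at one end of the double bond to C7, and sulfur dioxide carries no part of it.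

For both members the reaction energy is taken between the separate, relaxed molecules of the two sides, right-hand side less left-hand side; neither kind of energy has structures of its own: structures and harmonic frequencies are those of B3LYP-D3(BJ)/def2-SVP; which member has the lower, that is the more negative, reaction energy is said only for differences above 1.0 kcal/mol; the reaction energies compared come from the single level B3LYP-D3(BJ)/def2-SVP, for the gas phase; in the free energies the temperature is 298.15 K and each molecule is an ideal gas at 1 atm; one molecule ends as two in both reactions: translation and rotation are gained at the cost of vibration, a gain of entropy that the free energy counts and the electronic energy does not.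

Taken in electronic energy, the reaction energy is 16.6 kcal/mol in the 4-fluorophenyl member's case and 10.4 kcal/mol in the cyano member's; the difference comes to 6.2 kcal/mol, and the lower value belongs to the cyano member.

The reaction energies in free energy are -2.0 kcal/mol (the 4-fluorophenyl member) and -7.1 kcal/mol (the cyano member); the difference comes to 5.1 kcal/mol, and the lower value belongs to the cyano member.

On paper, the cyano member's reaction forwards and the 4-fluorophenyl member's backwards add up to an exchange, whose energy is the cyano member's reaction energy less the 4-fluorophenyl member's.

On going from electronic energy to free energy the reaction energy of the 4-fluorophenyl member shifts by -18.6 kcal/mol, the one of the cyano member by -17.5 kcal/mol; the difference was -6.2 kcal/mol and becomes -5.1 kcal/mol: a change of 1.1 kcal/mol.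

For this class the count runs over 128 pairs, which draw on 92 reactions: this change of the kind of energy shifts a reaction energy by 17.9 kcal/mol and the difference within a pair by 0.3 kcal/mol, median sizes; in eight pairs out of ten the difference changes by at most 0.7 kcal/mol; a lower member is named in electronic energy in 82 pairs; in free energy that member stays lower in 75, gives way in none, and the call is too close in 7; that count includes this pair.

Looking ahead to the next pair of this class, take the difference in free energy to be its value in electronic energy: within 0.7 kcal/mol of that value eight times out of ten; the ranking is kept in 75 of 82 ranked pairs; one reaction energy alone shifts by 17.9 kcal/mol in the median, at least double the 0.3 kcal/mol of a difference; agreement between the two settings is counted; the accuracy of the harmonic treatment is a separate matter.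

For this pair the rule is off by 1.1 kcal/mol, a miss outside the 0.7 kcal/mol that covers eight pairs in ten; and the cyano member keeps the lower reaction energy from electronic energy to free energy.

How often such an estimate holds was counted on some computed cases of the class; for further cases it may hold less often.

B3LYP-D3(BJ)/def2-SVP puts the electronic reaction energies too low: on the same geometries ωB97M-V/def2-TZVP gives +24.1 kcal/mol for the 4-fluorophenyl member and +18.4 kcal/mol for the cyano member. In free energy that makes +5.5 kcal/mol for the 4-fluorophenyl member, which is uphill, not downhill.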